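`CC[C:7]1([O:6][CH:1]=O)C[CH:2]1C`

How does this cyclopropane with a formate ester on it turn into a keto aldehyde, and what barrier does the step carry?

The bonds change in a ring of four atoms at the saddle point, made up of C1, C2, C7 and O6, in the step `CC[C:7]1([O:6][CH:1]=O)C[CH:2]1C>>CC[C:7](C[CH:2](C)[CH:1]=O)=[O:6]`. The bonds that change in this step: a carbon-carbon bond forms, a carbon-carbon bond breaks, a carbon-oxygen bond breaks and a carbon-oxygen single bond becomes a double bond; the members of its class, steps that start from one molecule, drawn from two public data sets and recomputed here, share this pattern. The sorting looks at the changing bonds and at which of them share an atom, at nothing beyond in the molecule; the members hold up to 10 non-hydrogen atoms.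

Take the reactant as drawn. Its three-membered ring holds C7, C2 and one methylene carbon. C7 bears an ethyl group and the ester oxygen O6, and C2 bears a methyl group and one hydrogen. O6 links C7 to the formyl carbon C1, which bears one hydrogen and a doubly bonded oxygen. C2-C7 is the ring bond between the two substituted carbons, and it breaks, which opens the three-membered ring. C1-O6 breaks as well, and C2-C1 forms, a new carbon-carbon bond to the formyl carbon. C7-O6 rises to a double bond. New in the product, an open chain, are the ketone at C7 and the aldehyde group on C2, with the methylene carbon between those two atoms.

Both barriers count from the minimum at the reactant end of the path, at B3LYP-D3(BJ)/def2-SVP in the gas phase, with geometries and harmonic frequencies of that level; in this class one molecule passes through the saddle point. A barrier with zero-point energy is the electronic barrier plus the change in the energy that vibrations retain at absolute zero. -2.4 kcal/mol: that is the correction of this step, whose barrier is 60.7 kcal/mol in electronic energy and 58.3 kcal/mol with zero-point energy. 101 steps of the class are counted: their median correction is -3.2 kcal/mol, and four of five run from -4.4 kcal/mol to -2.2 kcal/mol; this step's correction lies inside that range. On a further step of the class take 3.2 kcal/mol off the electronic barrier and keep a margin of 1.2 kcal/mol: that held in at least four of five counted steps. 60.7 kcal/mol less 3.2 kcal/mol leaves 57.5 kcal/mol; computed: 58.3 kcal/mol; the gap, 0.8 kcal/mol, lies inside the margin.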